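`Cl[C:2]1=[CH:6]C[CH:9]=[CH:5]1.C/[N:7]=[CH:3]/c1ccccc1Cl`

Let us start with what sits where. In the five-membered ring, a chlorine stands on C2, next to C6, and a methylene carbon links C6 and C9. In the imine, a methyl group stands on N7 and an ortho-chlorophenyl group stands on C3. We write the step on the board as `Cl[C:2]1=[CH:6]C[CH:9]=[CH:5]1.C/[N:7]=[CH:3]/c1ccccc1Cl>>C[N:7]1[C@H:6]2C[C@H:9]([CH:5]=[C:2]2Cl)[C@@H:3]1c1ccccc1Cl`.

The step drawn here, read from left to right, is a hetero-Diels-Alder reaction of a diene with a heterodienophile.

Reading the drawing, two bonds form, C6-N7 and C9-C3. The C3-N7 double bond drops to a single bond. In the ring, C2-C6 and C9-C5 each drop to a single bond, and C5-C2 rises to a double bond. At the transition state the reacting atoms form a ring of six atoms, and the shape is endo.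

How hard should this be? From the structures one would expect this neutral imine to be a weak partner. The forecaster reasoned that no group on carbon would polarise its pi bond and that nothing would protonate or coordinate its nitrogen. The forecaster argued that the methyl group would not lower the empty orbital of the imine. The forecaster reasoned that the aryl ring would lose its conjugation with the carbon-nitrogen double bond and that this would cost energy at the transition state. The forecaster concluded that the barrier should be clearly higher than for an activated alkene partner. For the overall energy change, the forecaster reasoned that turning two pi bonds into two sigma bonds would pay, but that the strong carbon-nitrogen pi bond and the lost aryl conjugation would reduce the gain. The step was expected to run downhill.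

Before we write any energy, we fix one convention: unless something else is named, barriers are counted from the separated molecules and given in electronic energy, in the gas phase, at ωB97M-V/def2-TZVP//B3LYP-D3(BJ)/def2-SVP. The calculation finds a 23.7 kcal/mol barrier at ωB97M-V/def2-TZVP//B3LYP-D3(BJ)/def2-SVP in the gas phase, in electronic energy, above the separated molecules. The blind forecast of 27.0 kcal/mol for the barrier in electronic energy above the separated molecules at ωB97M-V/def2-TZVP//B3LYP-D3(BJ)/def2-SVP in the gas phase was 3.3 kcal/mol too high.

That is the bare electronic energy, and we can now walk through the other kinds. Zero-point energy is the vibrational energy that a molecule keeps even in its lowest state. Counting it brings us to a 25.5 kcal/mol barrier at ωB97M-V/def2-TZVP//B3LYP-D3(BJ)/def2-SVP in the gas phase, in electronic energy with zero-point energy, above the separated molecules. Next on the board comes a 24.8 kcal/mol barrier at ωB97M-V/def2-TZVP//B3LYP-D3(BJ)/def2-SVP in the gas phase, in enthalpy, above the separated molecules. Free energy then gives us a 39.5 kcal/mol barrier at ωB97M-V/def2-TZVP//B3LYP-D3(BJ)/def2-SVP in the gas phase, in free energy (harmonic, 1 atm), above the separated molecules. Treating the low modes separately, we write a 40.2 kcal/mol barrier at ωB97M-V/def2-TZVP//B3LYP-D3(BJ)/def2-SVP in the gas phase, in free energy (low modes after Grimme, 1 atm), above the separated molecules. The standard state is the remaining choice, and here we note a 37.6 kcal/mol barrier at ωB97M-V/def2-TZVP//B3LYP-D3(BJ)/def2-SVP in the gas phase, in free energy (harmonic, 1 M), above the separated molecules. With both choices made, we arrive at a 38.4 kcal/mol barrier at ωB97M-V/def2-TZVP//B3LYP-D3(BJ)/def2-SVP in the gas phase, in free energy (low modes after Grimme, 1 M), above the separated molecules.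

Now we turn to the level of theory: one set of structures, the saddle point and the minima on both sides as optimised at B3LYP-D3(BJ)/def2-SVP, gives a barrier in electronic energy above the separated molecules in the gas phase of 17.8 kcal/mol at B3LYP-D3(BJ)/def2-SVP, 22.9 kcal/mol at B3LYP-D3(BJ)/def2-TZVP, 24.0 kcal/mol at ωB97X-D/6-311+G(d,p) and 23.7 kcal/mol at ωB97M-V/def2-TZVP. Set against the geometry's own level, in electronic energy in the gas phase, the change from B3LYP-D3(BJ)/def2-SVP to B3LYP-D3(BJ)/def2-TZVP//B3LYP-D3(BJ)/def2-SVP raises the barrier, counted from the separated molecules, by 5.1 kcal/mol. Likewise, in electronic energy in the gas phase, the change from B3LYP-D3(BJ)/def2-SVP to ωB97X-D/6-311+G(d,p)//B3LYP-D3(BJ)/def2-SVP raises the barrier, counted from the separated molecules, by 6.2 kcal/mol.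

Where does the step lead? The path ends at a reaction energy of -7.1 kcal/mol at B3LYP-D3(BJ)/def2-SVP in the gas phase, in electronic energy, between the minima at the two ends of the path. We also record a reaction energy of -11.6 kcal/mol at ωB97M-V/def2-TZVP//B3LYP-D3(BJ)/def2-SVP in the gas phase, in electronic energy, between the minima at the two ends of the path. The last line on the board carries a reaction energy of -17.8 kcal/mol at ωB97M-V/def2-TZVP//B3LYP-D3(BJ)/def2-SVP in the gas phase, in electronic energy, between the separate, relaxed molecules of the two sides. The blind forecast of -14.0 kcal/mol for the reaction energy in electronic energy between the separate, relaxed molecules of the two sides at ωB97M-V/def2-TZVP//B3LYP-D3(BJ)/def2-SVP in the gas phase was 3.8 kcal/mol too high.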